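Start with the drawing, and read it group by group: `CO[C@H:1]([CH2:2][CH:4]=[CH2:6])[C:8](F)=[CH2:5]>>CO/[CH:1]=[C:8](/F)[CH2:5][CH2:6][CH:4]=[CH2:2]`. What sits on the reacting atoms? C1 carries a methoxy group and a hydrogen, and it is bonded to C2 and C8. C8 carries a fluorine and is double-bonded to the methylene end C5. At the far side of the chain, C2 is a methylene group joined to C4, and C4 is double-bonded to the methylene end C6. Now compare the two sides of the arrow. The bond C6-C5 forms and the bond C2-C1 breaks. C4-C2 rises to a double bond, C1-C8 rises to a double bond, C6-C4 drops to a single bond and C8-C5 drops to a single bond. The step drawn here, read from left to right, is a Cope rearrangement. In the calculation the reacting atoms form a ring of six atoms at the transition state, in the chair shape.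

What should such a step cost? The forecaster reasoned that the methoxy group on C1 would donate into the partial radical or cationic character developing there. It expected this to loosen the C2-C1 bond and bring the barrier somewhat below that of a bare hexadiene. The forecaster judged the fluorine on C8 to be a mild perturbation. The forecaster also expected a clearly downhill step. It reasoned that the methoxy group would conjugate with the new double bond as an enol ether. It thought that fluorine on a more substituted alkene carbon would help too.

So how high is the climb? First fix your terms: what follows is electronic energy at ωB97M-V/def2-TZVP on geometries from B3LYP-D3(BJ)/def2-SVP in the gas phase, with each barrier counted from the reactant at its lowest located minimum, wherever nothing else is named. The calculation puts this step at a barrier that comes to 40.3 kcal/mol above the reactant at its lowest located minimum, in electronic energy at ωB97M-V/def2-TZVP//B3LYP-D3(BJ)/def2-SVP in the gas phase. The blind forecast of 31.0 kcal/mol for the barrier in electronic energy above the reactant at its lowest located minimum at ωB97M-V/def2-TZVP//B3LYP-D3(BJ)/def2-SVP in the gas phase came out 9.3 kcal/mol too low.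

Is that the only figure you could quote for this saddle point? Walk up the ladder of energies. The first rung is a barrier that comes to 39.4 kcal/mol above the reactant at its lowest located minimum, in electronic energy with zero-point energy at ωB97M-V/def2-TZVP//B3LYP-D3(BJ)/def2-SVP in the gas phase. The second rung is a barrier that comes to 38.8 kcal/mol above the reactant at its lowest located minimum, in enthalpy at ωB97M-V/def2-TZVP//B3LYP-D3(BJ)/def2-SVP in the gas phase. Step on to free energy and you meet a barrier that comes to 40.7 kcal/mol above the reactant at its lowest located minimum, in free energy (harmonic, 1 atm) at ωB97M-V/def2-TZVP//B3LYP-D3(BJ)/def2-SVP in the gas phase. Change the treatment of the low modes and you read a barrier that comes to 40.3 kcal/mol above the reactant at its lowest located minimum, in free energy (low modes after Grimme, 1 atm) at ωB97M-V/def2-TZVP//B3LYP-D3(BJ)/def2-SVP in the gas phase.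

What about the standard state? The standard state of a free energy for a dissolved species is a fixed concentration of the solute, the molar state, and for a gas it is a fixed pressure. Switch the state and you find a barrier that comes to 40.7 kcal/mol above the reactant at its lowest located minimum, in free energy (harmonic, 1 M) at ωB97M-V/def2-TZVP//B3LYP-D3(BJ)/def2-SVP in the gas phase. Switch the low modes as well and you arrive at a barrier that comes to 40.3 kcal/mol above the reactant at its lowest located minimum, in free energy (low modes after Grimme, 1 M) at ωB97M-V/def2-TZVP//B3LYP-D3(BJ)/def2-SVP in the gas phase.

Now, where do you start counting? Every figure so far starts from the reactant at its lowest located minimum. The minimum at the reactant end of the path is a starting point of its own, and from it you get a barrier that comes to 38.9 kcal/mol above the minimum at the reactant end of the path, in electronic energy at ωB97M-V/def2-TZVP//B3LYP-D3(BJ)/def2-SVP in the gas phase.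

Where does the step lead? The path ends at a reaction energy of 0.7 kcal/mol between the minima at the two ends of the path, in electronic energy at ωB97M-V/def2-TZVP//B3LYP-D3(BJ)/def2-SVP in the gas phase. The calculation also has a reaction energy of -0.4 kcal/mol between the minima at the two ends of the path, in electronic energy at B3LYP-D3(BJ)/def2-SVP in the gas phase. You can also quote a reaction energy of 2.2 kcal/mol between the reactant and the product, each at its lowest located minimum, in electronic energy at ωB97M-V/def2-TZVP//B3LYP-D3(BJ)/def2-SVP in the gas phase. The blind forecast of -10.0 kcal/mol for the reaction energy in electronic energy between the reactant and the product, each at its lowest located minimum at ωB97M-V/def2-TZVP//B3LYP-D3(BJ)/def2-SVP in the gas phase came out 12.2 kcal/mol too low.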